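Let us start with what is drawn. The reactant is `O=[C:9]=[N:7][CH:1](O)[NH2:2]`. C1 is a carbon with four different neighbours: a hydrogen, a hydroxyl group, the amino nitrogen N2 and the nitrogen N7. N7 in turn is doubly bonded to C9, and C9 carries a doubly bonded oxygen at its other side, so we have an isocyanate group hanging from C1. The product is `O=[C:9](/[N:7]=[CH:1]/O)[NH2:2]`. There the amino group sits on C9, next to the carbonyl oxygen, and C1 keeps only its hydrogen, its hydroxyl group and N7.

So the amino group moves from one carbon to the other. N2-C9 forms. C1-N2 breaks. N7-C9 drops to a single bond, and C1-N7 rises to a double bond. The reacting atoms N2, C1, N7 and C9 make a ring of four atoms at the transition state.

What would one expect with only these drawings in hand? The forecaster reasoned that the lone pair on N2 would attack C9 across that small ring. It reasoned that a good nucleophile meeting a good acceptor should let bond making run ahead of bond breaking. The forecaster pictured an addition-like stage and then a cleavage-like stage, and it expected both to pass through a single transition state. The forecaster judged that the transition state should lie midway between the two ends. For the height, the forecaster thought that a tight ring with poor orbital alignment should cost energy, and it expected the readiness of C9 to accept the nitrogen to soften that cost.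

Now we walk the path from the reactant end. We need two conventions on the board. On energies, the level is B3LYP-D3(BJ)/def2-SVP in the gas phase and the energies are given in electronic energy, unless something else is named; a barrier is counted from the minimum at the reactant end of the path. On bonds, by bond order is meant the Wiberg bond order in the IAO basis.

We look at the two bonds to N2 where the stretch opens: 1% into the stretch of the path in which the bonds change, the electronic energy at B3LYP-D3(BJ)/def2-SVP in the gas phase stands at 10.9 kcal/mol above the minimum at the reactant end of the path; N2-C9 is 2.22 Å long (bond order 0.09), C1-N2 is 1.47 Å long (0.98).

The next thing to ask is how high the path goes. At the top the calculation finds a 33.8 kcal/mol barrier in electronic energy above the minimum at the reactant end of the path at B3LYP-D3(BJ)/def2-SVP in the gas phase. Beside it we write the single-point value on the same geometries, a 33.9 kcal/mol barrier in electronic energy above the minimum at the reactant end of the path at ωB97M-V/def2-TZVP//B3LYP-D3(BJ)/def2-SVP in the gas phase. As for the height, the blind forecast of 33.0 kcal/mol for the barrier in electronic energy above the minimum at the reactant end of the path at B3LYP-D3(BJ)/def2-SVP in the gas phase came out 0.8 kcal/mol too low, which counts as a hit.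

Where on the stretch is that top? The transition state lies at 42% of the stretch of the path in which the bonds change. On its position, then: the blind forecast that the transition state would be central holds: judged by how far the bond changes have come, the transition state is central.

How do the two bonds to N2 share the stretch? For the forming bond, N2-C9 reaches half of its change at 31% of the stretch of the path in which the bonds change. For the breaking bond, C1-N2 reaches half of its change at 41% of that stretch. Turning to the sequence, the blind forecast that N2-C9 would change before C1-N2 along the path has the numbers leaning in its favour: they put N2-C9 ahead, though not by enough on every measure for a firm call. The forecast that the path would run in two stages does not hold: the path runs in one stage.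

Last, we go past the top and look at the amino nitrogen once more, now between its new carbon and its old one: 75% into the stretch of the path in which the bonds change, the electronic energy at B3LYP-D3(BJ)/def2-SVP in the gas phase stands at 17.9 kcal/mol above the minimum at the reactant end of the path; N2-C9 is 1.45 Å long (bond order 1.02), C1-N2 is 2.38 Å long (0.08).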